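`CC(C)CC[S:7]C.C#C[CH2:6][Br:9]`

The sulfur S7 of `CSCCC(C)C` bears a methyl group and a chain that runs through two methylene groups to a branching carbon with two methyl groups. The carbon C6 of `C#C[CH2:6][Br:9]` is a methylene group that bears Br9 and an ethynyl group, which makes it a primary carbon with two hydrogens. As drawn, the step reads `CC(C)CC[S:7]C.C#C[CH2:6][Br:9]>>C#C[CH2:6][S@@+:7](C)CCC(C)C.[Br-:9]`. The step drawn here, read from left to right, is a bimolecular alkylation of a sulfide by an alkyl halide to a sulfonium salt. S7-C6 forms and C6-Br9 breaks, and the two neutral partners end as a sulfonium cation and a bromide anion.

From these structures one would expect S7 to attack C6 from the side opposite to Br9. The forecaster reasoned that the two bond changes would be coupled through a single transition state, so the path should run in one smooth stage. It expected a central transition state for a neutral nucleophile that forms separated charges. It reasoned that C6-Br9 would run ahead of S7-C6 along the path. For the barrier, the ethynyl group should activate C6 much as an allylic position would. Bromide should be a good leaving group, and the polar medium should ease its departure. The forecaster thought the sulfide should be only a moderate nucleophile; that balance should fix the height of the barrier.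

Along the path, energies are given in electronic energy at B3LYP-D3(BJ)/ma-def2-SVP (with p functions on hydrogen) in a conductor-like polarizable continuum model of acetonitrile, unless something else is named, and a barrier is counted from the complex of the two partners; the geometries were optimised in that medium too. The bond orders are of Wiberg's kind, in the IAO basis and the charges are IAO charges. How many stages does the path have? The blind forecast that the path would run in one stage holds: the path has a single stage. Where does the transition state lie? The transition state comes at 46% of the stretch of the path in which the bonds change. As to its position by bond order, the blind forecast that the transition state would be central holds: the two forming and breaking bonds have made 45% of their change in bond order at the transition state, on average: by that measure (under 40% early, over 60% late) it is central; where it lies on the way, in per cent of the stretch, is another measure. Around C6, 50% into the stretch of the path in which the bonds change, the electronic energy at B3LYP-D3(BJ)/ma-def2-SVP (with p functions on hydrogen) in a conductor-like polarizable continuum model of acetonitrile stands at 10.3 kcal/mol above the complex of the two partners; S7-C6 is 2.53 Å long (bond order 0.37), C6-Br9 is 2.60 Å long (0.37). Do the two bonds change together or one after the other? At the transition state, C6-Br9 is further along than S7-C6. C6-Br9 is half changed at 41% of the stretch of the path in which the bonds change, and S7-C6 is half changed at 59% of that stretch. On the sequence, the blind forecast that C6-Br9 would change before S7-C6 along the path has the numbers leaning in its favour: they put C6-Br9 ahead, though not by enough on every measure for a firm call. Then, around C6 once more, 96% into the stretch of the path in which the bonds change, the electronic energy at B3LYP-D3(BJ)/ma-def2-SVP (with p functions on hydrogen) in a conductor-like polarizable continuum model of acetonitrile stands at 2.6 kcal/mol below the complex of the two partners; S7-C6 is 2.01 Å long (bond order 0.83), C6-Br9 is 3.06 Å long (0.05). At 96% of that stretch the path is not yet at its end: the energy there lies 9.4 kcal/mol above the minimum at the product end of the path. The path comes with a reaction energy of -12.0 kcal/mol in electronic energy between the minima at the two ends of the path at B3LYP-D3(BJ)/ma-def2-SVP (with p functions on hydrogen) in a conductor-like polarizable continuum model of acetonitrile. How high is the barrier? The calculation gives a barrier in electronic energy above the complex of the two partners at ωB97M-V/def2-TZVP//B3LYP-D3(BJ)/ma-def2-SVP (with p functions on hydrogen) in a conductor-like polarizable continuum model of acetonitrile that comes to 18.8 kcal/mol. The path itself has a barrier in electronic energy above the complex of the two partners at B3LYP-D3(BJ)/ma-def2-SVP (with p functions on hydrogen) in a conductor-like polarizable continuum model of acetonitrile that comes to 10.4 kcal/mol. The blind forecast of 17.0 kcal/mol for the barrier in electronic energy above the complex of the two partners at B3LYP-D3(BJ)/ma-def2-SVP (with p functions on hydrogen) in a conductor-like polarizable continuum model of acetonitrile lies 6.6 kcal/mol over the calculated value.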